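In `CC/[C:3]([CH3:4])=[CH:7]/[CH:8]=[O:1]>>CC[C:3](=[CH2:4])/[CH:7]=[CH:8]\[OH:1]`, the bond H4-O1 has to form and the bond H4-C4 has to break. In the reactant `CC/[C:3]([CH3:4])=[CH:7]/[CH:8]=[O:1]`, C3 carries an ethyl group and the methyl group that holds H4, C7 joins C3 to the aldehyde carbon C8, and O1 is doubly bonded to C8. The hydrogen changes place from C4 to O1, and the carbon chain between them has to answer: C4-C3 rises to a double bond, C3-C7 drops to a single bond, C7-C8 rises to a double bond and C8-O1 drops to a single bond. The step drawn here, read from left to right, is a [1,5] sigmatropic shift of hydrogen from a methyl group, cis to the carbonyl group, to the oxygen of an enone or enal, giving a dienol.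

The saddle point and the minima on both sides were optimised at B3LYP-D3(BJ)/def2-SVP in the gas phase. Every further level in this discussion is a single point on those structures. The discussion concerns this one saddle point and three levels, and it ranks none of them. Two questions are open at the start. How high is the barrier to moving H4 from C4 to O1, and what is the energy of the product `C=C(/C=C\O)CC` relative to the reactant? And what numbers do the further levels assign to these same structures?

Throughout, energies are given in electronic energy at B3LYP-D3(BJ)/def2-SVP in the gas phase, unless something else is named, and a barrier is counted from the reactant at its lowest located minimum. For the passage of H4 from C4 to O1, the calculation gives a 27.8 kcal/mol barrier at B3LYP-D3(BJ)/def2-SVP in the gas phase, in electronic energy, above the reactant at its lowest located minimum. The dienol at the end of the path comes with a 10.7 kcal/mol reaction energy at B3LYP-D3(BJ)/def2-SVP in the gas phase, in electronic energy, between the reactant and the product, each at its lowest located minimum.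

Now the single points. The first of them yields a 26.2 kcal/mol barrier at PBE0-D3(BJ)/def2-SVP//B3LYP-D3(BJ)/def2-SVP in the gas phase, in electronic energy, above the reactant at its lowest located minimum. For the product, the same level yields a 10.1 kcal/mol reaction energy at PBE0-D3(BJ)/def2-SVP//B3LYP-D3(BJ)/def2-SVP in the gas phase, in electronic energy, between the reactant and the product, each at its lowest located minimum. From B3LYP-D3(BJ)/def2-SVP to PBE0-D3(BJ)/def2-SVP//B3LYP-D3(BJ)/def2-SVP the barrier, counted from the reactant at its lowest located minimum, falls by 1.6 kcal/mol; both barriers are in electronic energy in the gas phase.

The second single point, on the same structures, yields a 31.5 kcal/mol barrier at B3LYP/6-31G(d)//B3LYP-D3(BJ)/def2-SVP in the gas phase, in electronic energy, above the reactant at its lowest located minimum. Its counterpart for the product is a 14.8 kcal/mol reaction energy at B3LYP/6-31G(d)//B3LYP-D3(BJ)/def2-SVP in the gas phase, in electronic energy, between the reactant and the product, each at its lowest located minimum. From B3LYP-D3(BJ)/def2-SVP to B3LYP/6-31G(d)//B3LYP-D3(BJ)/def2-SVP the barrier, counted from the reactant at its lowest located minimum, rises by 3.7 kcal/mol; both barriers are in electronic energy in the gas phase.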